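The bonds to be made and broken are read from the labelled reaction `[CH:4]#[N+:5][O-:2].CC(C)(C)C(=O)[CH:1]=[CH2:9]>>CC(C)(C)C(=O)[C@H:1]1[O:2][N:5]=[CH:4][CH2:9]1`. The step drawn here, read from left to right, is a 1,3-dipolar cycloaddition of a nitrile oxide to an alkene. Two molecules stand on the left. In the nitrile oxide, C4 bears one hydrogen and a triple bond to N5; N5 carries a formal positive charge and is bonded to O2, which carries a formal negative charge. The alkene is a vinyl ketone: C9 is a terminal methylene carbon, doubly bonded to C1, and C1 bears one hydrogen and a carbonyl group whose carbon also carries a tert-butyl group. One neutral molecule stands on the right, an isoxazoline with a five-membered ring made up of O2, N5, C4, C9 and C1. The new bond C4-C9 joins the nitrile oxide carbon to the methylene end of the alkene, and the new bond O2-C1 joins the oxide oxygen to the alkene carbon that bears the carbonyl group. C4-N5, triple on the left, drops to a double bond, and C9-C1 drops to a single bond. C1 is a stereocentre in the product, bonded to O2, C9, hydrogen and the carbonyl carbon, and one configuration is drawn. The comparison is of electronic energies in the gas phase; each reaction energy is taken between the separate, relaxed molecules of the two sides; the geometries come from B3LYP-D3(BJ)/def2-SVP and stay the same at both levels. For this step the calculation gives a reaction energy of -42.9 kcal/mol at B3LYP-D3(BJ)/def2-SVP and of -38.5 kcal/mol at B3LYP-D3(BJ)/def2-TZVP: a shift of +4.4 kcal/mol. Among the 1,539 steps counted for this class, the same change of level shifts the reaction energy by +4.4 kcal/mol in the median, by +3.3 kcal/mol to +5.6 kcal/mol in eight of ten; this step is among those counted and lies inside that span. On a further step of the class, its reaction energy at B3LYP-D3(BJ)/def2-SVP plus 4.4 kcal/mol stands for the one at B3LYP-D3(BJ)/def2-TZVP, usually to within 1.2 kcal/mol (how far that span reaches from its median); the margin is on the shift between the two levels alone, not on how accurate either level is. Worked on this step, -42.9 kcal/mol plus 4.4 kcal/mol makes -38.5 kcal/mol: the value at B3LYP-D3(BJ)/def2-TZVP, to the tenth.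

How often such an estimate holds was counted on some computed cases of the class; for further cases it may hold less often.

With the geometries unchanged, a better level, ωB97M-V/def2-TZVP, gives this step a reaction energy of -48.6 kcal/mol.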